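The groups on the reacting atoms can be read off the reaction as drawn: `COc1cc([C@H]2OC[C@]3([OH:2])[C@@H](c4ccc(O)c(OC)c4)OC[C@H]23)ccc1O.CC(C)[C:4](=O)[n+:3]1ccc(N2CCCC2)cc1.CC(=O)[O-:8]>>COc1cc([C@H]2OC[C@]3([O:2][C:4](=O)C(C)C)[C@@H](c4ccc(O)c(OC)c4)OC[C@H]23)ccc1O.CC(=O)[OH:8].c1c[n:3]ccc1N1CCCC1`. In the substrate, O2 is the oxygen of a tertiary hydroxyl group and H2 is its hydrogen. The carbon next to the hydroxyl carbon bears an aryl group and a ring oxygen. In the isobutyryl pyrrolidinopyridinium, C4 is a carbonyl carbon that bears an isopropyl group and is bonded to the ring nitrogen N3, which carries the positive charge. A pyrrolidine ring is attached at the ring position opposite N3. The acetate offers O8, which carries the negative charge.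

What has to change? O2-C4 forms and H2-O8 forms, while C4-N3 breaks and O2-H2 breaks. The drawing shows an acyl transfer from an acyl pyridinium ion to an alcohol, with a carboxylate taking the proton.

What should these groups do to the step? The forecaster saw the structures, the changing bonds, the method and what was asked, and no number. It reasoned that the tertiary alcohol and the branched acyl group would both hinder approach to C4. The forecaster reasoned that the pyrrolidine ring should make the pyridinium less electrophilic. The forecaster expected acetate to make the alcohol much more nucleophilic as the proton moves. It thought the cost would come from partly giving up the contact between the ions and from reaching a nearly tetrahedral carbon. The forecaster expected a single event for addition and proton shift, with a barrier raised by that hindrance.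

The forecaster expected H2 to be in flight at the transition state because oxyanion character on O2 should drive the attack. It reasoned that H2 should be well stretched from O2 and roughly shared with O8 because it mistakenly took the alcohol and acetic acid to have comparable affinity for the proton, whereas a tertiary alkoxide is normally far more basic than acetate. It expected O2-C4 to be well formed but long because the branching should keep the oxygen from closing.

For the bonds that break, the computation yields C4-N3 at 1.46 Å at the start of the path and an O2-H2 distance of 1.00 Å at the reactant end. How long are the reacting bonds at the saddle point? The optimised structure has an O2-C4 distance of 1.90 Å and H2-O8 at 1.05 Å and C4-N3 at 1.54 Å and O2-H2 at 1.47 Å at the saddle. On O2-C4, the forecast of 1.75 Å for O2-C4 proved 0.15 Å too short. The forecast of 1.20 Å for O2-H2 was 0.27 Å too short.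

GFN2-xTB gave the bond orders, of Wiberg's kind. Around C4 there is O2-C4 with a bond order of 0.39 at the saddle point and C4-N3 with a bond order of 0.79. Around H2 there is O2-H2 with a bond order of 0.18 and H2-O8 with a bond order of 0.65.

How high is the climb? Gas-phase electronic energy is meant, counted from the path's first minimum; at the reactant end the molecules lie together as one complex. The source of both geometries and energies is a neural network potential, OrbMol v2. The potential approximates ωB97M-V/def2-TZVPD. Each electronic energy carries a correction from a small network taught on similar steps at the potential's target DFT level. This step has a barrier of 13.9 kcal/mol. The blind forecast of 14.0 kcal/mol for the barrier lay 0.1 kcal/mol too high. The barrier starts from a single arrangement and conformer of the partners, and a lower one is not ruled out.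

Where does the step finish? The computed balance is an energy change of -0.3 kcal/mol from the first minimum to the last, where the products remain together as one complex. The electronic energies include no zero-point energy, while a hydrogen moves in this step. The path ends with the pyridine off the carbon, and a shallow adduct in between cannot be ruled out at the reference level.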